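Start with what is drawn: `C[SiH2:6][CH2:3]/[CH:2]=[CH:8]/c1ccoc1>>C[SiH2:6][C@H:8](c1ccoc1)[CH:2]=[CH2:3]`. On the left, Si6 carries a methyl group and two hydrogens, and it sits on the methylene carbon C3. C3 is bonded to C2, C2 is joined by a double bond to C8, and C8 carries the furan ring. On the right, Si6 sits on C8, next to the furan ring, and C3 has become the open end of a vinyl group.

As drawn, from left to right, this step is a 1,3-silyl shift of an allylsilane.

Si6-C8 forms and Si6-C3 breaks. C3-C2 rises to a double bond, and C2-C8 drops to a single bond. The silicon moves along the three-carbon chain from one end to the other, and the furan ring stays as drawn.

So what does the saddle point between these two ends cost? Which number do we mean when we call it the barrier, and from which starting point is it counted?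

To put a figure on it, the level is ωB97M-V/def2-TZVP//B3LYP-D3(BJ)/def2-SVP in the gas phase, the energies are given in electronic energy and a barrier is counted from the reactant at its lowest located minimum, unless something else is named. On that footing the calculation gives a barrier of 50.1 kcal/mol at ωB97M-V/def2-TZVP//B3LYP-D3(BJ)/def2-SVP in the gas phase, in electronic energy, above the reactant at its lowest located minimum.

Now go through the kinds of energy one at a time. With zero-point energy, the step has a barrier of 48.8 kcal/mol at ωB97M-V/def2-TZVP//B3LYP-D3(BJ)/def2-SVP in the gas phase, in electronic energy with zero-point energy, above the reactant at its lowest located minimum. Enthalpy comes next, with a barrier of 48.5 kcal/mol at ωB97M-V/def2-TZVP//B3LYP-D3(BJ)/def2-SVP in the gas phase, in enthalpy, above the reactant at its lowest located minimum. The free energy then shows a barrier of 49.7 kcal/mol at ωB97M-V/def2-TZVP//B3LYP-D3(BJ)/def2-SVP in the gas phase, in free energy (harmonic, 1 atm), above the reactant at its lowest located minimum. Treating the low modes differently gives a barrier of 49.4 kcal/mol at ωB97M-V/def2-TZVP//B3LYP-D3(BJ)/def2-SVP in the gas phase, in free energy (low modes after Grimme, 1 atm), above the reactant at its lowest located minimum.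

One choice remains for a free energy. The standard state says at what pressure or concentration of each species the free energy is quoted. On the concentration scale, the harmonic treatment has a barrier of 49.7 kcal/mol at ωB97M-V/def2-TZVP//B3LYP-D3(BJ)/def2-SVP in the gas phase, in free energy (harmonic, 1 M), above the reactant at its lowest located minimum. The treatment after Grimme on that same scale has a barrier of 49.4 kcal/mol at ωB97M-V/def2-TZVP//B3LYP-D3(BJ)/def2-SVP in the gas phase, in free energy (low modes after Grimme, 1 M), above the reactant at its lowest located minimum.

Next comes the starting point. Only one molecule takes part, so there are no partners to count from. The path itself begins at a minimum of its own. Counted from there, the step shows a barrier of 50.0 kcal/mol at ωB97M-V/def2-TZVP//B3LYP-D3(BJ)/def2-SVP in the gas phase, in electronic energy, above the minimum at the reactant end of the path.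

Where does the step lead? The step carries a 6.9 kcal/mol reaction energy at B3LYP-D3(BJ)/def2-SVP in the gas phase, in electronic energy, between the minima at the two ends of the path. It shows a 5.1 kcal/mol reaction energy at ωB97M-V/def2-TZVP//B3LYP-D3(BJ)/def2-SVP in the gas phase, in electronic energy, between the minima at the two ends of the path.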